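Which bonds have to be made and broken in the step `COc1cccc(C2([S@@H+:1][SiH2-:2])CC2)c1>>COc1cccc(C2([S:1][SiH3:2])CC2)c1`, and what stands at the reacting atoms on each side?

As drawn, from left to right, this step is a shift of a hydrogen from sulfur to silicon in the Lewis adduct of a silylene with a single thiol molecule, the second half of the insertion into the S-H bond, computed in the gas phase.

The bond Si2-H1 forms and the bond S1-H1 breaks, and H1 is the one atom that changes its partner. One molecule stands on each side of the arrow, and the two molecules are isomers. The reactant is a cyclopropane: one carbon of the three-membered ring bears a benzene ring with a methoxy group in the meta position, and that same ring carbon bears S1. In the reactant, S1 has three bonds, to that ring carbon, to Si2 and to H1, and it carries a formal positive charge. The drawing also fixes a configuration at S1. Si2 has three bonds in the reactant, two of them to hydrogens and one to S1, and it carries a formal negative charge. The two formal charges cancel, and the reactant is neutral overall. The product is a silyl sulfide. There S1 has two bonds and Si2 has four, with the former H1 as the third hydrogen on Si2. Both atoms of the product are drawn free of formal charge, and the configuration drawn at S1 is gone with H1.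

In this class one molecule becomes another; the geometries, the harmonic frequencies and the energies all come from one level, B3LYP-D3(BJ)/def2-SVP in the gas phase; for both reaction energies the reactant side's energy is taken off the product side's: a difference between the reactant and the product, each at its lowest located minimum; the free energies refer to 298.15 K and to ideal gases at 1 atm each; by the entropy term is meant minus the temperature times the step's change of entropy: plus where entropy falls, minus where it rises. This step's reaction energy: -43.3 kcal/mol in electronic energy, -42.5 kcal/mol in free energy; the correction is +0.8 kcal/mol. The entropy term, taken alone, is +0.3 kcal/mol: the number of molecules does not change, so translation stays and most of rotation too; zero-point energy and thermal enthalpy make up the other +0.5 kcal/mol of the correction. Whatever the class, over 17,607 computed steps in which one molecule becomes another, the largest with 26 non-hydrogen atoms, the median of the corrections is +0.1 kcal/mol and four in five fall between -1.6 kcal/mol and +3.1 kcal/mol; for a step whose class is not counted, that gives the rule by the count of molecules: the electronic reaction energy as it stands, margin 3.0 kcal/mol. Among 141 counted steps of this class the median correction is +1.3 kcal/mol; +0.5 kcal/mol to +2.2 kcal/mol holds four in five; this step's own correction lies inside that range. The reaction energy in free energy of a further step of this class is estimated as its electronic reaction energy plus 1.3 kcal/mol, the margin being 0.9 kcal/mol, which is that range's greatest distance from the median and holds at least four in five of the counted corrections; the margins told here describe the correction's spread, not the reaction energy's accuracy; a class whose margin is over half of its median (0.9 kcal/mol on 1.3 kcal/mol) settles the correction's sign in four cases of five and leaves its size between +0.5 kcal/mol and +2.2 kcal/mol: the sign carries over, the amount does not. On this step the rule by the count of molecules adds nothing: -43.3 kcal/mol against -42.5 kcal/mol computed, 0.8 kcal/mol apart, inside the count's margin of 3.0 kcal/mol. The class's rule on this step: -43.3 kcal/mol plus 1.3 kcal/mol gives -42.0 kcal/mol, which lies 0.5 kcal/mol from the computed -42.5 kcal/mol, inside the class's margin of 0.9 kcal/mol; of the two the class's rule lands nearer.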